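`[CH:8]#[N+:3][CH2-:1].CC(C)(C)C[C:2]#[CH:6]`

Two bonds have to be made in this step, C8-C2 and C1-C6, and the drawing breaks none. The whole change is written `[CH:8]#[N+:3][CH2-:1].CC(C)(C)C[C:2]#[CH:6]>>CC(C)(C)C[C:2]1=[CH:6][CH2:1][N:3]=[CH:8]1`. The step drawn here, read from left to right, is a 1,3-dipolar cycloaddition of a nitrile ylide to an alkyne.

Take the partners one at a time. In `[CH:8]#[N+:3][CH2-:1]` three heavy atoms form a chain: C8 carries one hydrogen and is joined to N3 by a triple bond, and N3 is joined by a single bond to C1, a methylene end. N3 bears the formal positive charge and C1 the formal negative one. In `CC(C)(C)C[C:2]#[CH:6]` the triple bond lies between C2 and C6. C6 carries one hydrogen, and C2 carries the neopentyl group, whose atoms stand in neither new bond.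

The new bonds tie the two ends of one partner to the two carbons of the other: C8 goes to C2, and C1 goes to C6. The product `CC(C)(C)C[C:2]1=[CH:6][CH2:1][N:3]=[CH:8]1` holds a five-membered ring. Its atoms run C2, C6, C1, N3, C8 and back to C2, with the neopentyl group still on C2. C2-C6 and N3-C8 are each drawn triple on the left of the arrow and double on the right.

The path from one side to the other can now be followed, and the energies and bond orders along it need a common reading. Here, unless the sentence names something else, read every energy as electronic energy at B3LYP-D3(BJ)/def2-SVP in the gas phase and every barrier as measured from the complex of the two partners. Likewise, the charges are IAO charges and the bond orders are of Wiberg's kind, in the IAO basis.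

How far apart do C8 and C2 stand, and C1 and C6, at the first point on the way? At 3% of the stretch of the path in which the bonds change, the electronic energy at B3LYP-D3(BJ)/def2-SVP in the gas phase is 9.1 kcal/mol above the complex of the two partners, with C8-C2 at 2.72 Å (bond order 0.06), C1-C6 at 2.70 Å (0.06).

Where on the way does the transition state lie? The transition state is reached at 27% of the stretch of the path in which the bonds change. Judged by how far the bond changes have come at the transition state, 21% on average (under 40% early, over 60% late), the transition state is early; the per cent of the stretch says where it lies on the way, which is another measure.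

And how high is it? The climb comes out as a barrier of 13.0 kcal/mol at B3LYP-D3(BJ)/def2-SVP in the gas phase, in electronic energy, above the complex of the two partners. Beside it stands a barrier of 14.2 kcal/mol at ωB97M-V/def2-TZVP//B3LYP-D3(BJ)/def2-SVP in the gas phase, in electronic energy, above the complex of the two partners. The path runs in one stage.

How long are C8-C2 and C1-C6 on the far side of the transition state? At 50% of the stretch of the path in which the bonds change, the electronic energy at B3LYP-D3(BJ)/def2-SVP in the gas phase is 3.0 kcal/mol above the complex of the two partners, with C8-C2 at 2.22 Å (bond order 0.51), C1-C6 at 2.15 Å (0.57). From the point at 50% of that stretch the energy has 86.2 kcal/mol yet to fall to the minimum at the product end of the path. The calculation puts the step at a reaction energy of -83.2 kcal/mol at B3LYP-D3(BJ)/def2-SVP in the gas phase, in electronic energy, between the minima at the two ends of the path.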